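`CO[C:7]1=[C:2](OC(C)=O)[CH2:5][N:3]=[N:9][CH2:6]1`

Which bonds of this ring are gone on the product side, which are new, and what stands at the atoms that carry them? A methoxy group sits on C7 and an acetoxy group on C2, bound through its ester oxygen, and these two alkene carbons are the neighbours of the methylene carbons C6 and C5 in `CO[C:7]1=[C:2](OC(C)=O)[CH2:5][N:3]=[N:9][CH2:6]1>>CO[C:7]([C:2](OC(C)=O)=[CH2:5])=[CH2:6].[N:3]#[N:9]`. As drawn, from left to right, this step is a retro-Diels-Alder loss of dinitrogen from a 3,6-dihydropyridazine to a diene. The reactant side holds one molecule, a six-membered ring of four carbons and two nitrogens. Its nitrogens, N3 and N9, are joined by a double bond and carry neither hydrogen nor substituent; N3 is bonded to C5 and N9 to C6. C2 and C7 are joined by the ring's carbon-carbon double bond. The product side holds two molecules: the open-chain diene, whose four-carbon chain runs C5, C2, C7, C6, and dinitrogen, made of N3 and N9. C5-N3 breaks and C6-N9 breaks, which opens the ring at both methylene carbons. N9-N3 rises to a triple bond. C5-C2 rises to a double bond and C7-C6 rises to a double bond, which puts a terminal methylene at each end of the diene. C2-C7 drops to a single bond, the bond that joins the diene's two alkene units.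

A reaction energy is the difference between the separate, relaxed molecules of the two sides; both levels are run on one set of geometries, from B3LYP-D3(BJ)/def2-SVP; the comparison is of electronic energies in the gas phase. For this step the calculation gives a reaction energy of -39.5 kcal/mol at B3LYP/def2-SVP and of -35.1 kcal/mol at B3LYP-D3(BJ)/def2-SVP; that is a shift of +4.4 kcal/mol. Over 345 counted steps of this class, the same change of level shifts the reaction energy by +3.9 kcal/mol in the median, by +3.3 kcal/mol to +5.6 kcal/mol in eight of ten; this step, one of those counted, lies inside that span. For a further step of this class, the class's rule gives its reaction energy at B3LYP-D3(BJ)/def2-SVP as the one at B3LYP/def2-SVP plus 3.9 kcal/mol, allowing 1.7 kcal/mol, as far as that span reaches from the median; such a margin covers the move from one level to the other and says nothing of the error left at the second. On this step: -39.5 kcal/mol plus 3.9 kcal/mol gives -35.6 kcal/mol; the value computed at B3LYP-D3(BJ)/def2-SVP is -35.1 kcal/mol, a gap of 0.5 kcal/mol, inside the margin.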